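`C/[C:8]([N:4]=[CH2:2])=[C:7](/C)O`

Which bonds have to be made and broken here? Take C7-C2, the one new bond, and then C7-C8, C8-N4 and C2-N4, the three that change their order, and read them off the step as drawn: `C/[C:8]([N:4]=[CH2:2])=[C:7](/C)O>>C[C:8]1=[N:4][CH2:2][C:7]1(C)O`. The bonds that change in this step: a carbon-carbon bond forms, a carbon-nitrogen single bond becomes a double bond, a carbon-carbon double bond becomes a single bond and a carbon-nitrogen double bond becomes a single bond; the members of its class, steps that start from one molecule, drawn from a public data set and recomputed here, share this pattern. Of a structure only the changing bonds, and which of them have an atom in common, decide on membership; 10 non-hydrogen atoms is the largest member's size.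

What do you have at the start? You have one open-chain molecule with the backbone C2, N4, C8, C7. C2 is a methylene end, doubly bonded to N4. N4 carries no further group and is joined by a single bond to C8. C8 bears a methyl group and is doubly bonded to C7, and C7 bears a methyl group and a hydroxyl group. What has to happen to that backbone? Its two ends, C2 and C7, have to meet, and the C7-C2 bond forms. C7-C8 drops to a single bond, C8-N4 rises to a double bond, and C2-N4 drops to a single bond. At the saddle point the reacting atoms form a ring of four atoms. And what do you get? You get a four-membered ring, in which C7 is a saturated carbon holding its methyl and hydroxyl groups, C8 holds its methyl group on the new double bond to N4, and C2 is a ring methylene.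

The geometries come from B3LYP-D3(BJ)/def2-SVP; the barriers, electronic energies in the gas phase, count from the minimum at the reactant end of the path. The barrier of this step: 33.7 kcal/mol at B3LYP-D3(BJ)/def2-SVP; 33.0 kcal/mol at ωB97M-V/def2-TZVP; the move, -0.7 kcal/mol. In its class, 289 steps computed alike, the same change comes to -0.8 kcal/mol in the median and to between -3.4 kcal/mol and +0.7 kcal/mol in eight of ten: this step lies inside that span. The class moves by -0.8 kcal/mol in the median, by less than its allowance; on a single step the median may help or not; what carries over to a next step computed alike is the barrier at B3LYP-D3(BJ)/def2-SVP plus the class's median, with an allowance of 2.6 kcal/mol, as an estimate of the barrier at ωB97M-V/def2-TZVP: the sum lay that near in eight of ten or more of the steps counted. With nothing added this step's barriers at B3LYP-D3(BJ)/def2-SVP and at ωB97M-V/def2-TZVP lie 0.7 kcal/mol apart; the sum with the median, 32.9 kcal/mol, is 0.1 kcal/mol off, within the allowance. The 289 steps counted include this step.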